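Which of the two new carbon-carbon bonds gets going first? I start from the drawing: `O=[C:7]=[C:2](F)F.COCC[C:8]#[CH:4]>>COCC[C:8]1=[CH:4][C:7](=O)[C:2]1(F)F`. As drawn, from left to right, this step is a [2+2] cycloaddition of a ketene with an alkyne to a cyclobutenone. Partner A is `O=[C:7]=[C:2](F)F`, which bears C2 and C7, and partner B is `[CH:4]#[C:8]CCOC`, which bears C4 and C8.

Now I read the bonds. C2-C8 forms. C7-C4 forms. C2-C7 drops to a single bond. C4-C8 drops to a double bond. The product holds a four-membered ring. Next, the neighbours. C2 carries two fluorines. C7 carries the oxygen. C4 carries a single hydrogen. C8 carries the chain that ends in the methoxy group. Each partner has two different ends. I ask what that does. How far has each new bond come at the transition state? Which partner gives electrons? What does it cost to bend each partner into shape?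

I go to the saddle point. It shows C2-C8 at 2.81 Å and C7-C4 at 2.00 Å at the transition state. The charges are IAO charges and the bond orders are of Wiberg's kind, in the IAO basis, at B3LYP-D3(BJ)/def2-SVP. The forming bonds there have a bond order of 0.07 for C2-C8 at the transition state and a bond order of 0.33 for C7-C4. I want their progress too. C7-C4 stands at 31% of its change in bond order, and C2-C8 stands at 7% of its change in bond order. That gives me the sequence. Along the path C7-C4 changes before C2-C8. The path runs in two stages through a single transition state, with no minimum between them. This is an early transition state.

Now the electrons. Partner B has given up 0.23 e of charge at the transition state, and partner A has taken up 0.23 e of charge at the transition state. In the frontier orbitals, the gap from the HOMO of partner B to the LUMO of partner A at B3LYP-D3(BJ)/def2-SVP, 4.0 eV, is smaller than the gap from the HOMO of partner A to the LUMO of partner B at B3LYP-D3(BJ)/def2-SVP, 7.5 eV.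

Next I need energies. The level is ωB97M-V/def2-TZVP//B3LYP-D3(BJ)/def2-SVP in the gas phase, the energies are given in free energy (harmonic, 1 atm) and a barrier is counted from the separated molecules, unless something else is named. I turn to the bending. The electronic distortion energy of partner B at B3LYP-D3(BJ)/def2-SVP in the gas phase, 4.0 kcal/mol, is smaller than that of partner A, 13.4 kcal/mol. Against that stands an electronic interaction energy of -16.6 kcal/mol between the two distorted partners at the transition state at B3LYP-D3(BJ)/def2-SVP in the gas phase.

Now the height of the step. The calculation gives a 19.0 kcal/mol barrier at ωB97M-V/def2-TZVP//B3LYP-D3(BJ)/def2-SVP in the gas phase, in free energy (harmonic, 1 atm), above the separated molecules. Where does it end? The step closes with a -56.4 kcal/mol reaction energy at ωB97M-V/def2-TZVP//B3LYP-D3(BJ)/def2-SVP in the gas phase, in free energy (harmonic, 1 atm), between the separate, relaxed molecules of the two sides.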